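Look at this five-membered ring, `CO[C:5](=O)[C@:4]1(C)[CH:7]=[CH:9][C:1](OC)=[CH:3]1`. C4 carries two groups, a methyl group and the ester group, whose carbonyl carbon is C5. C4 has two ring neighbours, C7 and C3. C7 is a ring CH, double-bonded to C9. C3 is also a ring CH, but its double bond goes to C1, and C1 holds the methoxy group. So the methoxy group stands right beside C3, while C7 has C9 and a hydrogen as its other neighbours.

What can the ester group do here? It can leave C4 and move to a ring neighbour, and you have just seen that there are two of them. That gives you a fork.

One branch is the shift to the remote carbon, `CO[C:5](=O)[C@:4]1(C)[CH:7]=[CH:9][C:1](OC)=[CH:3]1>>CO[C:5](=O)[C@H:7]1[C:4](C)=[CH:3][C:1](OC)=[CH:9]1`. On this branch C5-C4 breaks and C5-C7 forms. Read the ring in the product: C4-C3 rises to a double bond, C9-C1 rises to a double bond, and C7-C9 and C1-C3 each drop to a single bond. C7 now holds the ester group and one hydrogen.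

The other branch is the shift towards the group, `CO[C:5](=O)[C@:4]1(C)[CH:7]=[CH:9][C:1](OC)=[CH:3]1>>CO[C:5](=O)[C@@H:3]1[C:4](C)=[CH:7][CH:9]=[C:1]1OC`. Here C5-C4 breaks as well, but C5-C3 forms. The ring rearranges in its own way: C4-C7 and C1-C9 rise to double bonds, while C3-C1 and C9-C7 drop to single bonds. C3 now holds the ester group and one hydrogen, right beside the carbon with the methoxy group. On both branches the methyl group stays on C4.

So you have three open questions. How far have the changing bonds come at each transition state? How high is each barrier? And what sets the two transition states apart?

Before we follow the bonds, you need the yardstick: by bond order is meant the Wiberg bond order in the IAO basis, at B3LYP-D3(BJ)/def2-SVP.

Take the branch to C7. At its saddle point, C5-C7 has covered 43% of the way to its product bond order at the transition state of the shift to the remote carbon path, and C5-C4 has covered 54% of the way to its product bond order. Averaged over the pair, the two forming and breaking bonds have made 48% of their change in bond order on average. The calculation assigns this structure a synchronicity of 0.88 at the transition state of the shift to the remote carbon path.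

Now the branch to C3. Here C5-C3 has covered 50% of the way to its product bond order at the transition state of the shift towards the group path, and C5-C4 has covered 47% of the way to its product bond order. C5-C3 and C5-C4 are about equally far along at the transition state of the shift towards the group path. For the pair, the two forming and breaking bonds have made 49% of their change in bond order on average at the transition state of the shift towards the group path. This saddle point comes with a synchronicity of 0.97 at the transition state of the shift towards the group path.

How high are the two barriers? Energies are given in electronic energy at ωB97M-V/def2-TZVP//B3LYP-D3(BJ)/def2-SVP in the gas phase, unless something else is named, and a barrier is counted from the reactant at its lowest located minimum. Set side by side, from the shift to the remote carbon path to the shift towards the group path the barrier in electronic energy above the reactant at its lowest located minimum at ωB97M-V/def2-TZVP//B3LYP-D3(BJ)/def2-SVP in the gas phase goes up by 1.5 kcal/mol, from 32.7 kcal/mol to 34.2 kcal/mol.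

Which branch comes out ahead, then? The shift to the remote carbon path is favoured over the shift towards the group path, of the paths computed.

What sets the two transition states apart? Begin with where they sit along the way: the transition state is central in both paths. What about the overall progress of the bonds? The mean share of their change in bond order that the two forming and breaking bonds have made at the transition state of the shift to the remote carbon path, 48%, and that at the transition state of the shift towards the group path, 49%, are about the same. And the bond that both branches break? The share of its change in bond order that C5-C4 has made at the transition state of the shift to the remote carbon path, 54%, is larger than that at the transition state of the shift towards the group path, 47%. How evenly do making and breaking run on each branch? The synchronicity at the transition state of the shift towards the group path, 0.97, is larger than that at the transition state of the shift to the remote carbon path, 0.88.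

And the products? The reaction energy in electronic energy between the reactant and the product, each at its lowest located minimum at ωB97M-V/def2-TZVP//B3LYP-D3(BJ)/def2-SVP in the gas phase on the shift to the remote carbon path, -3.4 kcal/mol, is lower than that on the shift towards the group path, -1.7 kcal/mol.

Finally, the method that supplied the geometries has its own pair of barriers for you to set beside the ones above: the barrier in electronic energy above the reactant at its lowest located minimum at B3LYP-D3(BJ)/def2-SVP in the gas phase on the shift to the remote carbon path, 29.7 kcal/mol, is lower than that on the shift towards the group path, 30.8 kcal/mol.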